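`CO[C:4]([O:3][C@@H:2](C1CC1)[CH:6]=[CH2:1])=[CH2:5]>>CO[C:4](=[O:3])[CH2:5][CH2:1]/[CH:6]=[CH:2]/C1CC1`

`CCOC(=O)[C@H:2]([CH:6]=[CH2:1])[O:3][C:4](OC)=[CH2:5]>>CCOC(=O)/[CH:2]=[CH:6]/[CH2:1][CH2:5][C:4](OC)=[O:3]`

One class holds both reactions shown: taken from left to right as drawn, either one is a Claisen-type [3,3]-sigmatropic rearrangement of an allyl vinyl or allyl aryl ether, sulfide or amine.

One group separates the two reactions: C2 bears a cyclopropyl ring in the cyclopropyl member and an ethoxycarbonyl group in the ethoxycarbonyl member. The left-hand side of each is an ether whose oxygen O3 links two carbons. One of them, C2, is a stereocentre and also carries a vinyl unit, attached through C6, with C1 as its methylene end. The other, C4, bears a methoxy group and a double bond to the methylene carbon C5. The right-hand side of each is an open-chain methyl ester, with O3 as the carbonyl oxygen on C4 and a chain running through C5 and C1 to C6, which is joined to C2 by a trans double bond. The right-hand side has the bond C5-C1, which the left-hand side lacks, and O3-C2 is gone. C4-O3 rises to a double bond, C5-C4 drops to a single bond, C2-C6 rises to a double bond and C6-C1 drops to a single bond. The changed group stands directly on C2 on both sides: on the left-hand side on the carbon bonded to O3, on the right-hand side on one end of the double bond to C6.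

The four reaction energies are electronic energies, computed for the gas phase; the same structures, those optimised at B3LYP-D3(BJ)/def2-SVP, are used at both levels; lower means more negative or less positive, and a lower member is named only where the two differ by more than 1.0 kcal/mol; a reaction energy is, for both members, the difference between the reactant and the product, each at its lowest located minimum, left-hand side subtracted from right-hand side. Taken at M06-2X/def2-TZVP, the reaction energy is -34.9 kcal/mol in the cyclopropyl member's case and -38.4 kcal/mol in the ethoxycarbonyl member's: a difference of 3.5 kcal/mol, and the ethoxycarbonyl member lies lower. The reaction energies at ωB97M-V/def2-TZVP are -36.8 kcal/mol (the cyclopropyl member) and -40.5 kcal/mol (the ethoxycarbonyl member), so that the ethoxycarbonyl member lies 3.7 kcal/mol lower. The difference, the ethoxycarbonyl member's reaction energy less the cyclopropyl member's, is what a formal exchange would cost or give: the ethoxycarbonyl member's reaction forwards together with the cyclopropyl member's backwards. The step from M06-2X/def2-TZVP to ωB97M-V/def2-TZVP changes the reaction energy of the cyclopropyl member by -1.9 kcal/mol and that of the ethoxycarbonyl member by -2.1 kcal/mol; that takes the difference from -3.5 kcal/mol to -3.7 kcal/mol: a change of 0.2 kcal/mol. For 1,593 counted pairs from 1,624 reactions of the class, 0.3 kcal/mol is the median size of a difference's change, 2.6 kcal/mol that of a reaction energy's shift; in eight pairs out of ten the change is 0.5 kcal/mol or less; 1,137 pairs can be ranked at M06-2X/def2-TZVP, and at ωB97M-V/def2-TZVP the ranking is unchanged in 1,078, reversed in none and lost, as too close, in 59; this pair was itself counted for the class. On a further pair from this class, carry the difference at M06-2X/def2-TZVP over unchanged; eight times out of ten the difference at ωB97M-V/def2-TZVP lies within 0.5 kcal/mol of that; the ranking is kept in 1,078 of 1,137 ranked pairs; a difference changes by 0.3 kcal/mol in the median, a reaction energy on its own shifts by 2.6 kcal/mol: at least twice as much; agreement between the two settings is counted; the accuracy of either level is a separate matter. The rule, applied to this pair, misses by 0.2 kcal/mol, within the 0.5 kcal/mol allowed; the ranking is the same both times: the ethoxycarbonyl member lies lower at M06-2X/def2-TZVP and at ωB97M-V/def2-TZVP.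

How often such an estimate holds was counted on some computed cases of the class; for further cases it may hold less often.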